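Where exactly do the bonds change? The ring in question belongs to `COC(=O)[CH:1]=[N+:5]=[N-:2].COC[C:8](C)=[S:9]>>COC[C@@:8]1(C)[N:2]=[N:5][C@@H:1](C(=O)OC)[S:9]1`: at the saddle point the reacting atoms C1, N5, N2, C8 and S9 form a ring of five atoms. The step drawn here, read from left to right, is a 1,3-dipolar cycloaddition of a diazo compound to a thiocarbonyl group.

What can be read from the structures before any energy is asked for? C1 bears the ester group and a hydrogen. N5 stands between C1 and N2, with a formal positive charge on N5 and a formal negative charge on N2. C8 bears a methyl group and a methoxymethyl group, and it is double-bonded to S9. Two bonds form: C1-S9 and N2-C8. C1-N5 drops to a single bond, and S9-C8 drops to a single bond. C1 is now joined to S9 and C8 to N2, so a ring closes, and the product `COC[C@@]1(C)N=N[C@@H](C(=O)OC)S1` holds a ring of five atoms: two carbons, two nitrogens and one sulfur.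

Which structure stands at the top of the path, and in what shape? The carbonyl group on C1 is s-cis at the saddle point: its oxygen lies on the same side of its bond to C1 as the double bond C1-N5.

Where do the structures come from? The saddle point and the minima on both sides were optimised at B3LYP-D3(BJ)/def2-SVP, and every other level here is a single point on those geometries. Two things remain open. How high is the barrier, and what does the whole step come to? And how far do those numbers differ from one level to another?

Now the convention: the level is B3LYP-D3(BJ)/def2-SVP in the gas phase and the energies are given in electronic energy, unless something else is named; a barrier is counted from the separated molecules. The calculation finds a 4.8 kcal/mol barrier in electronic energy above the separated molecules at B3LYP-D3(BJ)/def2-SVP in the gas phase. For the whole step it arrives at a -25.1 kcal/mol reaction energy in electronic energy between the separate, relaxed molecules of the two sides at B3LYP-D3(BJ)/def2-SVP in the gas phase.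

A sceptic asks next what a second level returns, and PBE0-D3(BJ)/def2-SVP comes up because it keeps the basis set. Its single point yields a 4.1 kcal/mol barrier in electronic energy above the separated molecules at PBE0-D3(BJ)/def2-SVP//B3LYP-D3(BJ)/def2-SVP in the gas phase, and for the whole step a -31.8 kcal/mol reaction energy in electronic energy between the separate, relaxed molecules of the two sides at PBE0-D3(BJ)/def2-SVP//B3LYP-D3(BJ)/def2-SVP in the gas phase. Going from B3LYP-D3(BJ)/def2-SVP to PBE0-D3(BJ)/def2-SVP//B3LYP-D3(BJ)/def2-SVP, in electronic energy in the gas phase, moves the barrier, counted from the separated molecules, by 0.7 kcal/mol, which counts as about the same.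

What comes out at M06-2X/6-311+G(d,p)? This single point brings an 8.7 kcal/mol barrier in electronic energy above the separated molecules at M06-2X/6-311+G(d,p)//B3LYP-D3(BJ)/def2-SVP in the gas phase. The whole step stands at a -27.7 kcal/mol reaction energy in electronic energy between the separate, relaxed molecules of the two sides at M06-2X/6-311+G(d,p)//B3LYP-D3(BJ)/def2-SVP in the gas phase. Going from B3LYP-D3(BJ)/def2-SVP to M06-2X/6-311+G(d,p)//B3LYP-D3(BJ)/def2-SVP, in electronic energy in the gas phase, raises the barrier, counted from the separated molecules, by 3.9 kcal/mol.

One level remains to be asked, ωB97X-D/def2-TZVP. Here the saddle point stands at a 13.3 kcal/mol barrier in electronic energy above the separated molecules at ωB97X-D/def2-TZVP//B3LYP-D3(BJ)/def2-SVP in the gas phase. For the whole step there is a -24.6 kcal/mol reaction energy in electronic energy between the separate, relaxed molecules of the two sides at ωB97X-D/def2-TZVP//B3LYP-D3(BJ)/def2-SVP in the gas phase. Going from B3LYP-D3(BJ)/def2-SVP to ωB97X-D/def2-TZVP//B3LYP-D3(BJ)/def2-SVP, in electronic energy in the gas phase, raises the barrier, counted from the separated molecules, by 8.5 kcal/mol.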